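For the step `O=c1o[cH:5][cH:4][cH:8][c:6]1C(F)(F)F.CC(C)(C)[C:3]#[CH:7]>>CC(C)(C)[C:3]1=[CH:7][C@H:5]2OC(=O)[C@:6]1(C(F)(F)F)[CH:8]=[CH:4]2`, which bonds change between which atoms, what does its barrier come to at two levels of theory, and what allowance does that give for a next step of its class?

The pyrone `O=c1o[cH:5][cH:4][cH:8][c:6]1C(F)(F)F` is a six-membered ring ester, made up of the ring oxygen, the carbonyl carbon and the four ring carbons C5, C4, C8 and C6. The trifluoromethyl group sits on C6, which stands next to the carbonyl carbon. C5 bears a hydrogen and stands next to the ring oxygen. C4 and C8 each bear a hydrogen and lie between C5 and C6. The alkyne `[CH:7]#[C:3]C(C)(C)C` is terminal: C3 bears the tert-butyl group and C7 bears a hydrogen.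

As drawn, from left to right, this step is a Diels-Alder reaction of a 2-pyrone with an alkyne.

Two new bonds form. C6-C3 forms between the carbon with the trifluoromethyl group and the carbon with the tert-butyl group. C5-C7 forms between the two carbons that bear a hydrogen. In the alternating drawing of the pyrone, C4-C5 and C6-C8 are double bonds and C8-C4 is a single bond. C4-C5 drops to a single bond, C6-C8 drops to a single bond, and C8-C4 rises to a double bond. C3-C7 drops to a double bond.

New in the product is a six-membered carbocycle of C3, C7, C5, C4, C8 and C6, bridged across C5 and C6 by the intact ring ester group. C6 now bears four carbon neighbours, and C5 bears its hydrogen, the ring oxygen, C4 and C7.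

Counted from the separated molecules: electronic energies, gas phase, geometries from B3LYP-D3(BJ)/def2-SVP throughout.

-0.5 kcal/mol: by so much this step's barrier moves from M06-2X/def2-TZVP, 26.5 kcal/mol, to ωB97M-V/def2-TZVP, 26.0 kcal/mol.

Of its class 77 steps are computed alike: for them that move has a median of -0.6 kcal/mol, and eight of ten lie between -0.9 kcal/mol and +0.1 kcal/mol: this step lies inside that span.

A next step of this class computed alike: its barrier at M06-2X/def2-TZVP plus the class's median, give or take 0.7 kcal/mol, is what to expect at ωB97M-V/def2-TZVP: it held in eight of ten or more of these steps.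

For this step too the sum came within the allowance: 25.9 kcal/mol, 0.1 kcal/mol from its barrier at ωB97M-V/def2-TZVP; without the median added the miss is 0.5 kcal/mol; this step is itself among the 77 steps counted.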